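What did the forecaster have to go on, and what was kept from it? It had the drawn reaction, `[H]/N=[C:1]([C:7](C)=O)/[CH:4]=[CH:3]\[CH3:8]>>C[CH:7]=O.N=[C:1]=[CH:4][CH:3]=[CH2:8]`, the bonds that change, the method and the medium. It had no energy, no distance and no bond order from the calculation.

What can anyone read off the drawing? In `[H]/N=[C:1]([C:7](C)=O)/[CH:4]=[CH:3]\[CH3:8]` the methyl carbon C8 carries H8, and the chain runs from C8 through C3 and C4 to C1, which bears the acetyl carbon C7. C7-H8 forms. C8-H8 breaks. C7-C1 breaks. The products are `CC=O` and `C=CC=C=N`. The reacting atoms close a ring of six atoms at the saddle point.

How did the reasoning go from there? The forecaster pictured a single cyclic hydrogen shift in which the chain hands H8 over while the acetyl group departs. It reasoned that the hydrogen comes from an allylic methyl group and should therefore be somewhat easier to release. It thought that an acyl carbon would accept hydrogen poorly. It expected a cumulene and an aldehyde to lie above the conjugated starting material in energy. The forecaster judged that hydrogen transfers through such a ring, lacking polar help, would demand the barrier that it then named. The forecaster argued that an energy-consuming step should have a transition state close to the products. It therefore expected the bond from C1 to the acetyl carbon to be stretched beyond the midpoint of its breaking. It pictured the hydrogen roughly midway between its two carbons.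

What has to be known to begin with? The geometry of the saddle point, and in it the carbon-carbon bond that is given up. The optimised reactant has C7-C1 at 1.54 Å at the reactant end of the path, and the saddle point shows C7-C1 at 2.10 Å at the transition state. On this distance, the forecast of 2.10 Å for C7-C1 was exactly right, which counts as a hit.

Where does the hydrogen stand? The reactant starts with C8-H8 at 1.10 Å at the reactant end of the path. At the saddle point the calculation finds C8-H8 at 1.47 Å at the transition state. The forecast of 1.40 Å for C8-H8 was 0.07 Å too short, which counts as a hit. On the other side of the hydrogen, the structure has C7-H8 at 1.32 Å.

Distances alone do not tell how much bonding is left, and a measure must be fixed for that: by bond order is meant the Wiberg bond order in the IAO basis, by charge the IAO charge, at B3LYP-D3(BJ)/def2-SVP. In the computed structure, C7-C1 stands at 64% of its change in bond order at the transition state, and C8-H8 stands at 60% of its change in bond order. For the new bond, C7-H8 stands at 56% of its change in bond order. Over the set, the three forming and breaking bonds have made 60% of their change in bond order on average. As to the place of the saddle point along the path, the blind forecast that the transition state would be late holds: the transition state is late.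

How high is the climb? A convention comes before any energy: energies are given in electronic energy at ωB97M-V/def2-TZVP//B3LYP-D3(BJ)/def2-SVP in the gas phase, unless something else is named, and a barrier is counted from the minimum at the reactant end of the path. Between the two ends the calculation gives a 27.2 kcal/mol reaction energy in electronic energy between the minima at the two ends of the path at ωB97M-V/def2-TZVP//B3LYP-D3(BJ)/def2-SVP in the gas phase. The saddle point stands for a barrier in electronic energy above the minimum at the reactant end of the path at ωB97M-V/def2-TZVP//B3LYP-D3(BJ)/def2-SVP in the gas phase that comes to 65.9 kcal/mol. Against that value, the blind forecast of 50.0 kcal/mol for the barrier in electronic energy above the minimum at the reactant end of the path at ωB97M-V/def2-TZVP//B3LYP-D3(BJ)/def2-SVP in the gas phase was 15.9 kcal/mol too low.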